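The question is what exchanging the group on the aldehyde's arm does to the barrier of its ring closure with a diene, and to the transition state of that step. The reaction as drawn for the first member is `C/[CH:8]=[CH:4]/[CH:5]=[CH2:1].CN(C)C(=O)C[CH:7]=[O:6]>>CN(C)C(=O)C[C@H:7]1[C@H:8](C)[CH:4]=[CH:5][CH2:1][O:6]1`. In the diene `[CH2:1]=[CH:5]/[CH:4]=[CH:8]/C`, C8 carries the methyl group and C1 is the methylene end. C7 and O6 are the carbon and oxygen of the aldehyde group. The aldehyde `CN(C)C(=O)C[CH:7]=[O:6]` has a dimethylcarbamoyl group on the methylene attached to C7, and the aldehyde `[O:6]=[CH:7]Cc1ccoc1` has a 3-furyl group there. Neither group stands on a reacting atom: each sits on the methylene next to C7. The new bonds are C8-C7 and C1-O6, and a six-membered ring closes. C7-O6, C1-C5 and C4-C8 drop to single bonds and C4-C5 rises to a double bond. Both members are taken on the exo path.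

The forecaster thought the furan ring would act like an ordinary alkene or phenyl substituent, with no strong pull on the carbonyl. The forecaster reasoned that the amide carbonyl would draw density from C7 through the methylene and lower the empty orbital open to the diene's attack. It reasoned that the amide dipole would also stabilize the developing charge separation. The forecaster expected the dimethylcarbamoyl aldehyde to have the lower barrier, and it guessed the size of the gap.

Energies are given in electronic energy at ωB97M-V/def2-TZVP//B3LYP-D3(BJ)/def2-SVP in the gas phase and a barrier is counted from the separated molecules, unless something else is named. The blind forecast that the dimethylcarbamoyl member would have the lower barrier holds: the barrier in electronic energy above the separated molecules at ωB97M-V/def2-TZVP//B3LYP-D3(BJ)/def2-SVP in the gas phase for the dimethylcarbamoyl member, 24.7 kcal/mol, is lower than that for the 3-furyl member, 26.9 kcal/mol. As for the size of the gap, the blind forecast of 1.5 kcal/mol for the gap by which the dimethylcarbamoyl member would lie below the other, both barriers taken in electronic energy above the separated molecules at ωB97M-V/def2-TZVP//B3LYP-D3(BJ)/def2-SVP in the gas phase, came out 0.7 kcal/mol too small, which counts as a hit. Across the pair, the barrier in electronic energy above the separated molecules at ωB97M-V/def2-TZVP//B3LYP-D3(BJ)/def2-SVP in the gas phase of the 3-furyl member lies 2.2 kcal/mol above that of the dimethylcarbamoyl member.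

Now the two transition states. By bond order is meant the Wiberg bond order in the IAO basis, by charge the IAO charge, at B3LYP-D3(BJ)/def2-SVP. The arm stands on the methylene attached to C7. The bond to ask about next is C8-C7, then C1-O6, and then the charges on the four atoms that carry them. Here the two members are about the same in the C8-C7 distance, the C1-O6 distance, the charge on C8, the charge on C1, the charge on C7 and the charge on O6, all at the transition state. On the position along the path, the transition state is central in both members.

The step ends in the rings `C[C@@H]1C=CCO[C@H]1CC(=O)N(C)C` and `C[C@@H]1C=CCO[C@H]1Cc1ccoc1`, and the reaction energy in electronic energy between the separate, relaxed molecules of the two sides at ωB97M-V/def2-TZVP//B3LYP-D3(BJ)/def2-SVP in the gas phase for the dimethylcarbamoyl member, -27.3 kcal/mol, and that for the 3-furyl member, -26.3 kcal/mol, are about the same. Last come the barriers on the energies of the geometry optimisations: the barrier in electronic energy above the separated molecules at B3LYP-D3(BJ)/def2-SVP in the gas phase for the dimethylcarbamoyl member, 18.1 kcal/mol, is lower than that for the 3-furyl member, 21.3 kcal/mol.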